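`COC(=O)O[C:3]1=[CH:7][CH:4]=[CH:8][C@:2]1(C)[C:5](=O)OC`

Two substituents share C2 in the reactant `COC(=O)O[C:3]1=[CH:7][CH:4]=[CH:8][C@:2]1(C)[C:5](=O)OC`: a methyl group and a methyl ester group whose carbonyl carbon is C5. C2 is a quaternary ring carbon and a stereocentre, bonded within the ring to C3 and C8. On one side of it stands C3, which carries a methyl carbonate group through an oxygen atom and has a double bond to C7. On the other side stands C8, which carries one hydrogen and has a double bond to C4. C7 and C4 each carry one hydrogen and are joined by a single bond. The ring has five members, all of them carbon, and holds two carbon-carbon double bonds. In the product `COC(=O)O[C:3]1=[C:2](C)[C@@H:8]([C:5](=O)OC)[CH:4]=[CH:7]1` the same five carbon atoms make up the ring, and the ester group stands on C8, beside the hydrogen that C8 has kept. C8 is now the stereocentre. C2 has kept its methyl group, and C3 has kept its carbonate group.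

As drawn, from left to right, this step is a [1,5]-sigmatropic shift of an acyl group around a cyclopentadiene ring.

The group that moves is the methyl ester group, and C5 is the atom through which it is attached to the ring. C5-C2 breaks and C5-C8 forms, and C5 passes between two carbons that are neighbours in the ring on both sides of the arrow. The carbon that C5 leaves bears the methyl group and stands next to the carbonate-bearing C3. The carbon that C5 reaches bears a hydrogen and stands next to C4, which also bears a hydrogen. The double bonds of the ring change places in the same step: C2-C3 rises to a double bond, C4-C7 rises to a double bond, C8-C4 drops to a single bond and C7-C3 drops to a single bond. The methyl-bearing and carbonate-bearing ring carbons are therefore doubly bonded in the product. The lone ring carbon with four single bonds is C2 on the left of the arrow and C8 on the right. The carbonyl oxygen and the methoxy oxygen stay on C5 on both sides.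

Energies are electronic, at B3LYP-D3(BJ)/def2-SVP in the gas phase, counted from the minimum at the reactant end of the path; how far a bond has come means the share made of its change in Wiberg bond order between the path's two ends. 28.6 kcal/mol up to the saddle point, -2.4 kcal/mol from end to end of the path. The saddle point has C5-C8 at 1.88 Å (bond order 0.43) and C5-C2 at 1.89 Å (bond order 0.42). There the two forming and breaking bonds have come 50% of their way on the mean; in its class, 97 steps computed alike, the median is 50% and eight of ten lie between 48% and 52%: this step lies inside that span. Cut in two at their median reaction energy, -1.7 kcal/mol, these steps stand so: the half with the lower reaction energies has its saddle points at a median of 49%, the other half at 50%: within a point of each other: in this class the two halves do not part; this step is of the half with the lower reaction energies. Taken class by class, 116 classes computed alike: the classes' saddle points lie at a median of 27% in the third with the most downhill median reaction energies (-107.7 kcal/mol to -31.9 kcal/mol), 40% in the middle third, 51% in the third at the uphill end (-6.0 kcal/mol to +37.8 kcal/mol); this step's class, at -1.7 kcal/mol, belongs to the last third; for related steps textbooks know this direction, the more downhill the earlier the saddle point, as the Hammond postulate. In this step's class the bonds have come within 2 points of the class's median in eight of ten or more of the steps: so much to allow for on a next step of the class.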